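`C/[CH:7]=[CH:8]/[CH:1]=[CH:2]/Cl.Clc1ccc(C[CH:9]=[O:5])cc1`

Two bonds have to be made in this step, C7-C9 and C2-O5, and the drawn reaction shows where: `C/[CH:7]=[CH:8]/[CH:1]=[CH:2]/Cl.Clc1ccc(C[CH:9]=[O:5])cc1>>C[C@@H:7]1[CH:8]=[CH:1][C@H:2](Cl)[O:5][C@@H:9]1Cc1ccc(Cl)cc1`. C7 carries the methyl group and C2 the chlorine. C9 is the carbonyl carbon of the aldehyde, O5 is its oxygen, and a methylene group links C9 to the chlorinated benzene ring.

Which other bonds change as drawn? C9-O5 drops to a single bond. C7-C8 and C1-C2 each drop to a single bond, and C8-C1 rises to a double bond. C7, C8, C1, C2, O5 and C9 then make up the six-membered ring of the product, with C8-C1 as its one carbon-carbon double bond. The step drawn here, read from left to right, is a hetero-Diels-Alder reaction of a diene with a heterodienophile.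

What stands between the two sides? At the saddle point the reacting atoms form a ring of six atoms, and the shape is endo. That structure and the minima on both sides were optimised at B3LYP-D3(BJ)/def2-SVP in the gas phase.

Every other level here is a single point on those structures. The two in question are M06-2X/6-311+G(d,p) and M06-2X/def2-TZVP. What does each of these do to the barrier, how high is the barrier at each level, and how large is the reaction energy at each?

Unless something else is named, barriers are counted from the separated molecules and given in electronic energy, in the gas phase, at B3LYP-D3(BJ)/def2-SVP. Beginning with the first of the two, in electronic energy in the gas phase, the change from B3LYP-D3(BJ)/def2-SVP to M06-2X/6-311+G(d,p)//B3LYP-D3(BJ)/def2-SVP raises the barrier, counted from the separated molecules, by 3.9 kcal/mol. For the other, in electronic energy in the gas phase, the change from B3LYP-D3(BJ)/def2-SVP to M06-2X/def2-TZVP//B3LYP-D3(BJ)/def2-SVP raises the barrier, counted from the separated molecules, by 6.6 kcal/mol.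

How high, then, is the barrier itself? One set of structures, the saddle point and the minima on both sides as optimised at B3LYP-D3(BJ)/def2-SVP, gives a barrier in electronic energy above the separated molecules in the gas phase of 16.1 kcal/mol at B3LYP-D3(BJ)/def2-SVP, 20.0 kcal/mol at M06-2X/6-311+G(d,p) and 22.7 kcal/mol at M06-2X/def2-TZVP.

The remaining question concerns the two ends of the step, the separate reactants and the ring product. For the whole step the calculation has a reaction energy that comes to -28.6 kcal/mol between the separate, relaxed molecules of the two sides, in electronic energy at B3LYP-D3(BJ)/def2-SVP in the gas phase. Next stands a reaction energy that comes to -29.5 kcal/mol between the separate, relaxed molecules of the two sides, in electronic energy at M06-2X/6-311+G(d,p)//B3LYP-D3(BJ)/def2-SVP in the gas phase. Then comes a reaction energy that comes to -26.7 kcal/mol between the separate, relaxed molecules of the two sides, in electronic energy at M06-2X/def2-TZVP//B3LYP-D3(BJ)/def2-SVP in the gas phase.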